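`COC[C@@H]1[NH:6][CH2:5]1`

Three atoms make up the ring in which the bonds change at the saddle point: C5, N6 and the hydrogen H5. In the reactant `COC[C@@H]1[NH:6][CH2:5]1` C5 is a ring carbon of the aziridine and N6 is the ring nitrogen directly bonded to it. H5 sits on C5.

What has to happen to reach the product `COC[C@@H]1[NH2+:6][CH-:5]1`? The bond C5-H5 breaks and the bond N6-H5 forms, both in the same step. The hydrogen moves from one atom to its direct neighbour. As drawn, N6 then carries two hydrogens and a positive formal charge, while C5 keeps one hydrogen and a negative formal charge. The methoxymethyl group on the other ring carbon takes no part in the bond changes, and the drawn stereocentre stays as it is.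

On which footing are the energies of this step given? For what comes next, the level is B3LYP-D3(BJ)/def2-SVP in the gas phase and the energies are given in electronic energy, unless something else is named; a barrier is counted from the minimum at the reactant end of the path. The saddle point and the minima on both sides of it were optimised at that level, and the two other levels are single points on those geometries.

How high is the climb from the reactant to the saddle point, and how does the number move when the level changes? The calculation gives a clear statement: on the geometries optimised at B3LYP-D3(BJ)/def2-SVP, the saddle point's and those of the minima on both sides, the barrier in electronic energy above the minimum at the reactant end of the path in the gas phase comes to 69.1 kcal/mol at M06-2X/def2-TZVP, 66.8 kcal/mol at ωB97M-V/def2-TZVP and 67.5 kcal/mol at B3LYP-D3(BJ)/def2-SVP.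

What does the product end of the path cost against the reactant end? At the geometry's own level the calculation gives a reaction energy of 53.3 kcal/mol in electronic energy between the minima at the two ends of the path at B3LYP-D3(BJ)/def2-SVP in the gas phase. The first of the two single-point levels gives a reaction energy of 52.5 kcal/mol in electronic energy between the minima at the two ends of the path at M06-2X/def2-TZVP//B3LYP-D3(BJ)/def2-SVP in the gas phase. The second gives a reaction energy of 51.3 kcal/mol in electronic energy between the minima at the two ends of the path at ωB97M-V/def2-TZVP//B3LYP-D3(BJ)/def2-SVP in the gas phase.

Which way does each barrier shift against the geometry's own level? For the first functional, going from B3LYP-D3(BJ)/def2-SVP to M06-2X/def2-TZVP//B3LYP-D3(BJ)/def2-SVP, in electronic energy in the gas phase, raises the barrier, counted from the minimum at the reactant end of the path, by 1.6 kcal/mol. For the second functional, going from B3LYP-D3(BJ)/def2-SVP to ωB97M-V/def2-TZVP//B3LYP-D3(BJ)/def2-SVP, in electronic energy in the gas phase, moves the barrier, counted from the minimum at the reactant end of the path, by 0.7 kcal/mol, which counts as about the same.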